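`C=C[C:9]#[N+:7][O-:2].O=C/[CH:5]=[CH:3]/Cl`

In every member of this series a nitrile oxide, `C=C[C:9]#[N+:7][O-:2]`, adds across the carbon-carbon double bond of a substituted aldehyde. The nitrile oxide is built on the chain C9, N7, O2, with a vinyl group on C9, a formal positive charge on N7 and a formal negative charge on O2. In the partner the double bond joins C3 and C5. C5 carries the aldehyde group and one hydrogen, and C3 carries one hydrogen and the group that varies. For the chloro member the whole change is `C=C[C:9]#[N+:7][O-:2].O=C/[CH:5]=[CH:3]/Cl>>C=C[C:9]1=[N:7][O:2][C@@H:5](C=O)[C@@H:3]1Cl`.

Two bonds form, C9-C3 and O2-C5, and the reacting atoms C9, N7, O2, C5 and C3 make up a ring of five atoms at the transition state. No bond breaks as drawn. The C3-C5 double bond drops to a single bond, and C9-N7, a triple bond as drawn in the nitrile oxide, is a double bond in the ring. The product of the chloro member, `C=C[C:9]1=[N:7][O:2][C@@H:5](C=O)[C@@H:3]1Cl`, carries no formal charge. The vinyl group stays on C9, the aldehyde group stays on C5, and the varied group stays on C3, and in the product both C3 and C5 are stereocentres as drawn.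

Only the group on C3 differs from member to member. It is chlorine in the chloro member, `O=C/[CH:5]=[CH:3]/Cl`, and the methoxy group in the methoxy member, `CO/[CH:3]=[CH:5]/C=O`. In the 2-furyl member, `O=C/[CH:5]=[CH:3]/c1ccco1`, it is a furan ring joined through the carbon next to its ring oxygen, and in the trifluoromethyl member, `O=C/[CH:5]=[CH:3]/C(F)(F)F`, it is the trifluoromethyl group. That group stands directly on one end of the new C9-C3 bond and one bond away from C5, the carbon that takes up O2. In the finished ring, C3 is a neighbour of C9, the atom that bears the vinyl group. The members fall into two pairs by the atom attached to C3. In the chloro and methoxy members that atom is a heteroatom, chlorine in one and oxygen in the other. In the 2-furyl and trifluoromethyl members it is carbon, a ring carbon in one and a carbon bearing three fluorines in the other.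

The forecaster mistook C9 for the nucleophilic end of the dipole, which in a nitrile oxide is the oxygen, and pictured C3 as the natural site of attack. On that picture, a group that drew electrons away from C3 should lower the barrier, while a group that donated into the double bond should raise it. The forecaster judged that chlorine would activate C3 at no cost in size and would give the lowest barrier. The trifluoromethyl group was thought to withdraw electrons still more strongly, but its size at the new bond should place that member second. The furyl ring was thought to extend the conjugation of the aldehyde and to stabilise the reactant, so the 2-furyl member should come third. The forecaster reasoned that the methoxy group would deactivate C3 and stabilise the reactant the most, so the methoxy member should have the highest barrier.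

The question now goes to the calculation. The level is ωB97M-V/def2-TZVP//B3LYP-D3(BJ)/def2-SVP in the gas phase and the energies are given in electronic energy, unless something else is named; a barrier is counted from the separated molecules. The blind forecast that the barriers would rise in the order the chloro member, the trifluoromethyl member, the 2-furyl member and the methoxy member does not hold: in rising order of the barrier in electronic energy above the separated molecules at ωB97M-V/def2-TZVP//B3LYP-D3(BJ)/def2-SVP in the gas phase: the trifluoromethyl member, 10.1 kcal/mol; the chloro member, 13.6 kcal/mol, and the 2-furyl member, 14.6 kcal/mol, about the same; the methoxy member, 17.4 kcal/mol. The series covers a range of 7.3 kcal/mol between the lowest and the highest value of the barrier in electronic energy above the separated molecules at ωB97M-V/def2-TZVP//B3LYP-D3(BJ)/def2-SVP in the gas phase in the series. Beside it stands a range of 7.2 kcal/mol between the lowest and the highest value of the barrier in electronic energy above the separated molecules at B3LYP-D3(BJ)/def2-SVP in the gas phase in the series.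

The overall energy change of each member comes next. In rising order of the reaction energy in electronic energy between the separate, relaxed molecules of the two sides at ωB97M-V/def2-TZVP//B3LYP-D3(BJ)/def2-SVP in the gas phase: the trifluoromethyl member, -47.0 kcal/mol, and the chloro member, -46.2 kcal/mol, about the same; the 2-furyl member, -42.4 kcal/mol; the methoxy member, -38.9 kcal/mol. Does the reaction energy go along with the barrier here?

Among the four members, in every pair that differs in both, the lower barrier in electronic energy above the separated molecules at ωB97M-V/def2-TZVP//B3LYP-D3(BJ)/def2-SVP in the gas phase goes with the lower reaction energy between the separate, relaxed molecules of the two sides; in one further pair the barrier differs though the reaction energy does not.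

Next come the two forming bonds at the saddle point, beginning with the bond to the carbon that bears the varied group. In rising order of the length of C9-C3 at the transition state: the methoxy member, 2.04 Å; the 2-furyl member, 2.08 Å, and the chloro member, 2.09 Å, about the same; the trifluoromethyl member, 2.17 Å. Does the C9-C3 distance at the transition state go along with the barrier?

Among the four members, in every pair that differs in both, the lower barrier in electronic energy above the separated molecules at ωB97M-V/def2-TZVP//B3LYP-D3(BJ)/def2-SVP in the gas phase goes with the longer C9-C3 distance at the transition state.

The other new bond is O2-C5. The optimised structures show an O2-C5 distance of 2.35 Å at the transition state of the chloro member and an O2-C5 distance of 2.33 Å at the transition state of the methoxy member. The remaining two show an O2-C5 distance of 2.29 Å at the transition state of the 2-furyl member and an O2-C5 distance of 2.31 Å at the transition state of the trifluoromethyl member.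

Bond orders are Wiberg bond orders in the IAO basis, at B3LYP-D3(BJ)/def2-SVP. How far have the two forming bonds come at the saddle point? The transition state is early in all four members. On average the two forming bonds stand at 29% of their change in bond order at the transition state of the chloro member, and on average the two forming bonds stand at 32% of their change in bond order at the transition state of the methoxy member. On average the two forming bonds stand at 31% of their change in bond order at the transition state of the 2-furyl member, and on average the two forming bonds stand at 27% of their change in bond order at the transition state of the trifluoromethyl member. How evenly the two change is given by the synchronicity, and here the calculation has a synchronicity of 0.74 at the transition state of the chloro member and a synchronicity of 0.71 at the transition state of the methoxy member. The remaining pair stands at a synchronicity of 0.78 at the transition state of the 2-furyl member and a synchronicity of 0.80 at the transition state of the trifluoromethyl member. The methoxy member can be taken bond by bond. C9-C3 has made 41% of its change in bond order at the transition state of the methoxy member, and O2-C5 has made 23% of its change in bond order. At the transition state of the methoxy member, O2-C5 is less advanced than C9-C3.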